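The ring in which the bonds change, in the reaction `Fc1cc(F)cc([C:8]([CH2:9][O:2][CH:6]=[CH2:1])=[CH2:4])c1>>Fc1cc(F)cc([C:8](=[CH2:9])[CH2:4][CH2:1][CH:6]=[O:2])c1`, has six atoms at the saddle point and the shape of a chair. Start with the reactant, `[CH2:1]=[CH:6][O:2][CH2:9][C:8](=[CH2:4])c1cc(F)cc(F)c1`, and walk along the chain. C1 is the methylene end of a vinyl group, and C6 is the other carbon of that group, joined to the ether oxygen O2. O2 is also joined to the methylene carbon C9, and C9 is joined to C8. C8 carries the aryl ring with its two fluorine atoms, and it holds a double bond to the methylene end C4. That makes an allyl vinyl ether, the starting point of a Claisen rearrangement. Two atoms at the ends of the chain, C1 and C4, are the ones to join, and the bond from the oxygen to the allylic carbon is the one to give up.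

Now push the arrows round the chain. C1-C4 forms. O2-C9 breaks. C6-O2 rises to a double bond, which turns the vinyl ether end into an aldehyde. C9-C8 rises to a double bond, and C8-C4 drops to a single bond. C1-C6 drops to a single bond as well. One bond forms, one breaks, and the other four change order.

The product, `[CH2:9]=[C:8]([CH2:4][CH2:1][CH:6]=[O:2])c1cc(F)cc(F)c1`, is an aldehyde whose carbonyl carbon C6 leads through C1 and C4 to C8. The aryl ring stays on C8, and C9 is now the methylene end of a new double bond. None of the bonds of the aryl ring or of its fluorine atoms changes.

No structure was relaxed in a solvent: each number there rests on single points at the gas-phase geometries and is set against the gas phase; energies are electronic, at B3LYP-D3(BJ)/def2-SVP, the barrier counted from the minimum at the reactant end of the path; 0.5 kcal/mol or less counts as about the same. The calculation gives this rearrangement a barrier of 26.4 kcal/mol in the gas phase. C1 and C4 are the two atoms that meet in the chair. In the conductor-like model acetonitrile lowers the barrier by 0.9 kcal/mol and toluene lowers it by 0.5 kcal/mol: the second counts as about the same as in the gas phase. O2 is the one oxygen in the molecule, on both sides of the arrow. In SMD acetonitrile lowers the barrier by 1.2 kcal/mol and toluene lowers it by 1.0 kcal/mol. Which of the two continuum models is used, the conductor-like one or SMD, moves the barrier by no more than 0.5 kcal/mol for either solvent. Charges are IAO charges. The labelled atoms are C1, C6, O2, C9, C8 and C4 as drawn, and at them C1-C4 forms, O2-C9 breaks, C6-O2 and C9-C8 rise to double bonds, and C1-C6 and C8-C4 drop to single bonds. At the transition state the labelled atoms bear 0.13 e more charge, signs aside, than at the reactant end of the path. Of every 100 steps computed alike whose labelled atoms bear over 0.10 e more charge, signs aside, at the transition state, acetonitrile in the conductor-like model lowers the barrier in 64, leaves it about the same in 20 and raises it in 16: this step is one of the 64 with the lower barrier; in SMD acetonitrile lowers this step's barrier.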